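`C[C:2]1=[CH:1][CH2:8][S:4](=O)(=O)[CH2:9][CH:10]=[C:6]1c1ccccn1`

Start with what is drawn. S4 carries two oxygens and stands between two methylene carbons, C8 and C9. C8 is joined to C1, and C9 is joined to C10. C1 is double bonded to C2, which bears a methyl group. C10 is double bonded to C6, which bears a pyridyl group, and C2 and C6 are joined by a single bond. The sulfone is a seven-membered ring. The step as drawn is `C[C:2]1=[CH:1][CH2:8][S:4](=O)(=O)[CH2:9][CH:10]=[C:6]1c1ccccn1>>C/[C:2]([CH:1]=[CH2:8])=[C:6](\c1ccccn1)[CH:10]=[CH2:9].O=[S:4]=O`. C8-S4 and C9-S4 break. In the drawing, C8-C1 and C10-C9 rise to double bonds, C2-C6 rises to a double bond, and C1-C2 and C6-C10 drop to single bonds.

The step drawn here, read from left to right, is a cheletropic loss of sulfur dioxide from a 2,7-dihydrothiepine 1,1-dioxide to a hexa-1,3,5-triene whose middle double bond is cis along the chain.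

In the triene that forms, the chain runs cis through the middle double bond, so the two other groups on that bond, one of them a methyl group, stand cis to each other; whether the bond is labelled E or Z depends only on the priority ranks of its groups.

The forecaster reasoned that C9-S4 would loosen ahead of C8-S4. It argued that loosening C9-S4 would build an allylic system leaning on the pyridyl group at C6. The forecaster expected both bonds to break in one event with a single transition state, so the path should run in one stage. Sulfur dioxide should be a fairly good leaving fragment, and the conjugated triene should lie low in energy, so the transition state was expected to be central. The forecaster expected the larger ring and the pyridyl group to ease the barrier compared with a five-membered sulfone.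

Now follow the path. For the energies that come next, the level is B3LYP-D3(BJ)/def2-SVP in the gas phase and the energies are given in electronic energy, unless something else is named; a barrier is counted from the minimum at the reactant end of the path. Bond orders are Wiberg bond orders in the IAO basis and charges are IAO charges.

Take S4 and its neighbours C8 and C9: 26% into the stretch of the path in which the bonds change, the electronic energy at B3LYP-D3(BJ)/def2-SVP in the gas phase stands at 16.7 kcal/mol above the minimum at the reactant end of the path; C8-S4 is 2.02 Å long (bond order 0.58), C9-S4 is 2.20 Å long (0.47).

Where on this stretch is the highest point? The transition state comes at 51% of the stretch of the path in which the bonds change. As for its position among the bond changes, the blind forecast that the transition state would be central does not hold: judged by how far the bond changes have come at the transition state, 68% on average (under 40% early, over 60% late), the transition state is late; the per cent of the stretch says where it lies on the way, which is another measure.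

Recomputing the energies gives a barrier in electronic energy above the minimum at the reactant end of the path at ωB97M-V/def2-TZVP//B3LYP-D3(BJ)/def2-SVP in the gas phase that comes to 40.3 kcal/mol. Beside it stands a barrier in electronic energy above the minimum at the reactant end of the path at B3LYP-D3(BJ)/def2-SVP in the gas phase that comes to 23.2 kcal/mol. The blind forecast of 27.0 kcal/mol for the barrier in electronic energy above the minimum at the reactant end of the path at B3LYP-D3(BJ)/def2-SVP in the gas phase came out 3.8 kcal/mol too high.

Do C8-S4 and C9-S4 change together or one after the other? The blind forecast that C9-S4 would change before C8-S4 along the path has the numbers leaning in its favour: they put C9-S4 ahead, though not by enough on every measure for a firm call. For the shape of the whole path, the forecast that the path would run in one stage holds: the path runs in one stage.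

Now return to C8-S4 and C9-S4: 75% into the stretch of the path in which the bonds change, the electronic energy at B3LYP-D3(BJ)/def2-SVP in the gas phase stands at 21.5 kcal/mol above the minimum at the reactant end of the path; C8-S4 is 2.59 Å long (bond order 0.13), C9-S4 is 2.73 Å long (0.08).

At 75% of that stretch the path is not yet at its end: the energy there lies 3.8 kcal/mol above the minimum at the product end of the path. The calculation gives a 17.7 kcal/mol reaction energy in electronic energy between the minima at the two ends of the path at B3LYP-D3(BJ)/def2-SVP in the gas phase. B3LYP-D3(BJ)/def2-SVP puts this step's reaction energy too low: on the same geometries ωB97M-V/def2-TZVP gives +26.6 kcal/mol.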